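How far along its path does the saddle point of this step lie, and where does that place the step among its like?

At the reactant end of the path, before any bond has started to change, the molecule is `CC1=CCC(c2cccc(C#N)c2)=CC1`, and the whole step is drawn as `C[C:4]1=[CH:3][CH2:8][C:9](c2cccc(C#N)c2)=[CH:10][CH2:11]1>>C[c:4]1[cH:3][cH:8][c:9](-c2cccc(C#N)c2)[cH:10][cH:11]1.[H][H]`. The step drawn here, read from left to right, is a loss of dihydrogen from a cyclohexa-1,4-diene to an arene.

The reactant holds one non-aromatic six-membered carbon ring. Going round it, the atoms are C4, C3, C8, C9, C10 and C11, and C11 closes back onto C4. The ring has two double bonds, C3-C4 and C10-C9, and the two methylene carbons C8 and C11 separate them. C8 and C11 stand para to each other, with two ring atoms between them on either way round.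

C4 bears a methyl group. C9 bears a phenyl ring, and that ring carries a cyano group meta to its link with C9. C3 and C10 each bear one hydrogen. The neighbours of C8 are therefore C3, with its hydrogen, and C9, with the cyanophenyl group. The neighbours of C11 are C10, with its hydrogen, and C4, with the methyl group.

The step takes H8 from C8 and H11 from C11. Two bonds break, H8-C8 and C11-H11, and one new bond forms, H8-H11. Each methylene carbon keeps its other hydrogen, so C8 and C11 each carry one hydrogen in the product. C3 and C10 keep theirs. The methyl group, the cyano group and the link between the two rings stay as drawn.

The ring bonds change as well. C8-C3, C8-C9, C4-C11 and C11-C10 are single in the reactant, while C3-C4 and C10-C9 are double. In the product all six are drawn alike, as bonds of the arene ring.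

Two molecules stand at the product end. One is `C[c:4]1[cH:3][cH:8][c:9](-c2cccc(C#N)c2)[cH:10][cH:11]1`, two six-membered rings joined by a single bond, with the methyl group on C4 para to the cyanophenyl group on C9. The other is `[H][H]`, dihydrogen, made of H8 and H11.

Counted from the minimum at the reactant end of the path, the energies are electronic, at B3LYP-D3(BJ)/def2-SVP in the gas phase; how far a bond has come is measured by the share made of its change in Wiberg bond order from end to end of the path. This step's barrier is 46.5 kcal/mol and its reaction energy -1.5 kcal/mol. At the saddle point H8-H11 measures 1.03 Å (bond order 0.43), H8-C8 measures 1.50 Å (bond order 0.46) and C11-H11 measures 1.51 Å (bond order 0.45). At the saddle point the three forming and breaking bonds have come 48% of their way on the mean; its class, 45 steps computed alike, has a median of 47%, with eight of ten from 46% to 48%: this step lies at the upper edge of that span, within a point of its end. Halved at the median of their reaction energies, -3.4 kcal/mol, these steps show a median of 46% at the saddle points of the more downhill half and of 48% in the other half: in this class the bonds have come less far at the saddle points of the more downhill steps; this step is of the less downhill half. Its class beside two others computed alike, in the order of their median reaction energies; each gives that median and the median of how far the bonds have come at the saddle points: a retro-Diels-Alder loss of dinitrogen from the bicyclic adduct of an azine and an alkene, 196 steps: -35.2 kcal/mol, 39%; a 1,3-dipolar cycloaddition of an azide to an alkene, 434 steps: -21.0 kcal/mol, 35%; this step's class, 45 steps: -3.4 kcal/mol, 47%. A next step of this step's class has one point to allow for around the class's median: eight of ten or more of its steps keep within that; less far the more downhill that next step is.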